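Start with the drawing, the one thing that needs no trust: `CS(=O)(=O)[C:1]([CH:3]=[CH2:8])=[CH2:9].C/[CH:7]=[CH:6]\[N+](=O)[O-]>>CS(=O)(=O)[C:1]1=[CH:3][CH2:8][C@H:6]([N+](=O)[O-])[C@H:7](C)[CH2:9]1`. As drawn, from left to right, this step is a Diels-Alder reaction. Partner A is `[CH2:8]=[CH:3][C:1](=[CH2:9])S(C)(=O)=O`, which bears C1, C3, C8 and C9, and partner B is `C/[CH:7]=[CH:6]\[N+](=O)[O-]`, which bears C6 and C7. A sulfonyl group carrying a methyl group sits on C1, which is also bonded to C3 and to the methylene end C9. C3 in turn carries the methylene end C8. On the other molecule, the nitro group sits on C6 and a methyl group sits on C7.

What has to change? C8-C6 forms and C9-C7 forms, and these two new bonds close a ring of six atoms in the product. C3-C1 rises to a double bond. C8-C3 drops to a single bond, as do C1-C9 and C6-C7. None of this says how the changes are spread along the path, so each point has to be asked in turn.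

Does the path stop anywhere on its way? The path has a single stage. At the transition state the reacting atoms form a ring of six atoms, endo with the nitro group as the reference group. How long are the new bonds at that point? The saddle point, with a single imaginary frequency of 459i cm-1, has C8-C6 at 2.38 Å and C9-C7 at 2.15 Å at the transition state.

Lengths alone need a second measure. The bond orders are of Wiberg's kind, in the IAO basis and the charges are IAO charges, at B3LYP-D3(BJ)/def2-SVP. How far has each new bond come? C8-C6 stands at 28% of its change in bond order at the transition state, and C9-C7 stands at 40% of its change in bond order. And the bonds already present? Partner A shows a bond order of 1.33 for C3-C1, a bond order of 1.56 for C8-C3 and a bond order of 1.47 for C1-C9, and partner B shows a bond order of 1.44 for C6-C7. Where between reactant and product does this point lie? This is an early transition state: on average the two forming bonds stand at 34% of their change in bond order at the transition state.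

Does either partner give electrons to the other on the way there? Partner A has given up 0.09 e of charge at the transition state, and partner B has taken up 0.09 e of charge at the transition state. What do the frontier orbitals of the separate partners say? The gap from the HOMO of partner A to the LUMO of partner B at B3LYP-D3(BJ)/def2-SVP, 4.9 eV, is smaller than the gap from the HOMO of partner B to the LUMO of partner A at B3LYP-D3(BJ)/def2-SVP, 6.2 eV.

Only now comes the height of the climb, and a sceptic asks at once whether it rests on one functional. Energies are given in electronic energy at ωB97M-V/def2-TZVP//B3LYP-D3(BJ)/def2-SVP in the gas phase and a barrier is counted from the separated molecules, unless something else is named. One set of structures, the saddle point and the minima on both sides as optimised at B3LYP-D3(BJ)/def2-SVP, gives a barrier in electronic energy above the separated molecules in the gas phase of 9.7 kcal/mol at B3LYP-D3(BJ)/def2-SVP, 16.1 kcal/mol at M06-2X/def2-TZVP, 8.5 kcal/mol at PBE0-D3(BJ)/def2-SVP, 16.0 kcal/mol at ωB97X-D/6-311+G(d,p) and 17.0 kcal/mol at ωB97M-V/def2-TZVP. Does a change of medium move it? At B3LYP-D3(BJ)/def2-SVP, in electronic energy, the SMD (solvation model based on density) continuum model of acetonitrile in place of the gas phase moves the barrier, counted from the separated molecules, by 0.5 kcal/mol: the two values count as about the same. Where, then, does the step end? The two sides stand apart by a reaction energy of -54.4 kcal/mol at ωB97M-V/def2-TZVP//B3LYP-D3(BJ)/def2-SVP in the gas phase, in electronic energy, between the separate, relaxed molecules of the two sides.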